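What do the drawn structures settle, and what do they leave open? Start with the two partners, `[CH2:3]=[N+:1]=[N-:4]` and `CN(C)C(=O)[C:2](C)=[CH2:7]`. In the partner with two nitrogens a methylene carbon, C3, is joined to the central nitrogen N1, which bears the formal positive charge, and N1 is joined to the terminal nitrogen N4, which bears the formal negative charge. In the other partner the methylene end C7 is doubly bonded to C2. C2 bears two groups: a methyl group and the carbonyl carbon of the dimethylamide group. C7 bears only hydrogens.

The product is `CN(C)C(=O)[C@:2]1(C)[N:4]=[N:1][CH2:3][CH2:7]1`. Reading the labels across, C3-C7 forms and N4-C2 forms. These two new bonds close a ring of five atoms in the product. C7-C2 drops to a single bond, and C3-N1 drops to a single bond as well. C2 ends up with four different neighbours and is a stereocentre in the product.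

That much is bookkeeping. It leaves several questions. How high is the climb? Where on the way does the top lie? How many stages does the path have? And how do the two new bonds stand at a given point along it?

An energy means nothing until its convention is fixed: unless something else is named, an energy here is an electronic energy at B3LYP-D3(BJ)/def2-SVP in the gas phase, and a barrier is counted from the complex of the two partners. The same holds for the measures of bonding: by bond order is meant the Wiberg bond order in the IAO basis, by charge the IAO charge.

With that settled, the height can be asked for. The calculation finds a 15.9 kcal/mol barrier in electronic energy above the complex of the two partners at B3LYP-D3(BJ)/def2-SVP in the gas phase. Does a second method on the same geometry alter the figure? It returns a 17.7 kcal/mol barrier in electronic energy above the complex of the two partners at ωB97M-V/def2-TZVP//B3LYP-D3(BJ)/def2-SVP in the gas phase.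

Next, the place of the top. Along the computed path, the transition state comes at 35% of the stretch of the path in which the bonds change. As a judgement on that position, judged by how far the bond changes have come, the transition state is early. On the number of stages, the path has a single stage.

What remains is the state of the two new bonds, and a sceptic wants lengths and bond orders for both at the same point. Look at the distances from C3 to C7 and from N4 to C2 in the middle of the stretch: at 52% of the stretch of the path in which the bonds change the electronic energy at B3LYP-D3(BJ)/def2-SVP in the gas phase is 9.9 kcal/mol above the complex of the two partners, with C3-C7 at 1.87 Å (bond order 0.72), N4-C2 at 2.33 Å (0.40). A separate marker exists for each bond. For the carbon-carbon contact, C3-C7 reaches half of its change at 40% of the stretch of the path in which the bonds change. For the nitrogen-carbon contact, N4-C2 reaches half of its change at 60% of that stretch.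

The last thing to inspect is the ring close to the product end, again through the same two distances and the energy: at 96% of the stretch of the path in which the bonds change the electronic energy at B3LYP-D3(BJ)/def2-SVP in the gas phase is 17.1 kcal/mol below the complex of the two partners, with C3-C7 at 1.55 Å (bond order 0.98), N4-C2 at 1.70 Å (0.81).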